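Bonds to keep straight in `COB(OC)[C@@H]1[C@@H](C)[C@H:7]2[CH:2]=[CH:3][C@@H:4]1[C:5](=O)[O:9]2>>O=[C:5]=[O:9].COB(OC)[C@@H]1[C@@H](C)[CH:7]=[CH:2][CH:3]=[CH:4]1`: C4-C5 breaks and C7-O9 breaks, and the drawing has no new bond that forms. Four more bonds to note from the drawing: C4-C3 rises to a double bond, C2-C7 rises to a double bond, C3-C2 drops to a single bond, and O9-C5 rises to a double bond. Reading the reactant, `COB(OC)[C@@H]1[C@@H](C)[C@H:7]2[CH:2]=[CH:3][C@@H:4]1[C:5](=O)[O:9]2`: the carbocycle has six carbons, with C2, C3, C4 and C7 among them. C5 and O9 form the bridge between C4 and C7, and C5 also carries the carbonyl oxygen. The two unlabelled ring carbons carry the methyl group and the boron with its two methoxy groups. Cut both bridge bonds and the bridge leaves as `O=C=O`, while the six-membered ring stays behind with both of its substituents as `COB(OC)[C@H]1C=CC=C[C@@H]1C`. The step drawn here, read from left to right, is a retro-Diels-Alder loss of carbon dioxide from the bicyclic adduct of a 2-pyrone and an alkene.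

The saddle point and the minima on both sides were optimised at B3LYP-D3(BJ)/def2-SVP, and each other level here is a single point on those geometries. Open questions for later me: what does each of those levels do to the barrier, and by how much? How high is the barrier at each one? And what is the energy between the two sides of the reaction at each one? The level is B3LYP-D3(BJ)/def2-SVP in the gas phase and the energies are given in electronic energy, unless something else is named; a barrier is counted from the reactant at its lowest located minimum.

Shifts come before barriers in these notes. The dispersion term gets its own line: at B3LYP-D3(BJ)/def2-SVP, in electronic energy, the D3(BJ) dispersion term moves the barrier, counted from the reactant at its lowest located minimum, by 0.6 kcal/mol, which counts as about the same. Three single points remain, and I take them one at a time. Starting with the hybrid on my list, set against B3LYP-D3(BJ)/def2-SVP, PBE0-D3(BJ)/def2-TZVP//B3LYP-D3(BJ)/def2-SVP raises the barrier, counted from the reactant at its lowest located minimum, by 4.0 kcal/mol, both in electronic energy in the gas phase. Next on the list, set against B3LYP-D3(BJ)/def2-SVP, ωB97M-V/def2-TZVP//B3LYP-D3(BJ)/def2-SVP raises the barrier, counted from the reactant at its lowest located minimum, by 6.9 kcal/mol, both in electronic energy in the gas phase. And for the last of the three, set against B3LYP-D3(BJ)/def2-SVP, ωB97X-D/def2-TZVP//B3LYP-D3(BJ)/def2-SVP raises the barrier, counted from the reactant at its lowest located minimum, by 5.1 kcal/mol, both in electronic energy in the gas phase.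

Now the barriers themselves, with the geometry's own level at the head of the line: on the geometries optimised at B3LYP-D3(BJ)/def2-SVP, the saddle point's and those of the minima on both sides, the barrier in electronic energy above the reactant at its lowest located minimum in the gas phase comes to 31.2 kcal/mol at B3LYP-D3(BJ)/def2-SVP, 31.8 kcal/mol at B3LYP/def2-SVP, 35.2 kcal/mol at PBE0-D3(BJ)/def2-TZVP, 38.1 kcal/mol at ωB97M-V/def2-TZVP and 36.3 kcal/mol at ωB97X-D/def2-TZVP.

That leaves the two sides of the reaction, in the same order of levels. The step comes out with a reaction energy of -1.6 kcal/mol in electronic energy between the separate, relaxed molecules of the two sides at B3LYP-D3(BJ)/def2-SVP in the gas phase. Beside that I note a reaction energy of -8.1 kcal/mol in electronic energy between the separate, relaxed molecules of the two sides at B3LYP/def2-SVP//B3LYP-D3(BJ)/def2-SVP in the gas phase. The next entry is a reaction energy of 0.5 kcal/mol in electronic energy between the separate, relaxed molecules of the two sides at PBE0-D3(BJ)/def2-TZVP//B3LYP-D3(BJ)/def2-SVP in the gas phase. Then comes a reaction energy of -0.8 kcal/mol in electronic energy between the separate, relaxed molecules of the two sides at ωB97M-V/def2-TZVP//B3LYP-D3(BJ)/def2-SVP in the gas phase. The final entry in my notes is a reaction energy of -4.8 kcal/mol in electronic energy between the separate, relaxed molecules of the two sides at ωB97X-D/def2-TZVP//B3LYP-D3(BJ)/def2-SVP in the gas phase.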